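How high is the barrier for this step? I start with the drawing. `[CuH:4]<-1<-2(<-[CH2:1]=[CH:3]1CO/N=C(/C(=O)NCC1=NO[C@H](C(C)(C)C)C1)C)<-[P](CC[P]2(C(C)C)C(C)C)(C(C)C)C(C)C>>[Cu:4]<-1(<-[P](CC[P]1(C(C)C)C(C)C)(C(C)C)C(C)C)[CH2:1][CH2:3]CO/N=C(/C(NCC1=NO[C@@H](C1)C(C)(C)C)=O)C`. I read the left side first. What sits on the metal? In the starting complex Cu4 carries bis(diisopropylphosphino)ethane. Its two phosphorus atoms both bond to Cu4, an ethane bridge links them, and each carries two isopropyl groups. Cu4 also carries the hydrogen H4 and holds the alkene C1-C3 side-on. C1 is the end carbon of that alkene, a methylene. C3 bears the side chain, with an oxime ether, an amide and a ring of carbon, nitrogen and oxygen that has a tert-butyl group on it. Then I read the right side. There Cu4 sits on C1, in a copper alkyl, and the diphosphine stays on the metal. The step is the shift of a hydride from copper to the inner carbon of a bound alkene. The moving atom is H4. By the drawing, C3-H4 forms while Cu4-H4 and Cu4-C3 break. Which way does the hydrogen add? The direction of addition was fixed by the drawing and not chosen by the calculation, and the direction with Cu4 on C3 is not told here. Does another part of the molecule react instead? No other reactive group of the molecule was examined. Which spin state do I take? All three points were calculated with paired spins, as a singlet. I need numbers now. A neural network potential named OrbMol v2 produced both energies and geometries; the potential was trained to reproduce ωB97M-V/def2-TZVPD, and geometries and energies carry a correction from a small network, which learned at that level from related steps but from none that leave copper on the end carbon. I follow the shape from point to point, beginning with the copper and its hydrogen. At the start Cu4-H4 is 1.58 Å, at the saddle point 1.62 Å. Cu4-C3 is 2.13 Å at the start and 2.09 Å at the transition state. Now I turn to the alkene. At the start C3-C1 is 1.37 Å, at the transition state 1.42 Å. Then I look at the new bond. C3-H4 is 1.64 Å at the saddle point. And the end? No bond lengths are given for the end, as too few were checked. Now the energies. The measure is gas-phase electronic energy, from the starting form. I find a saddle point 9.4 kcal/mol above the start. The path was followed from one starting conformer. Then I read the overall energy. Counted from the start, the final form is 21.2 kcal/mol lower. That leaves 30.6 kcal/mol for the reverse step. I add one last note. The electronic energies include no zero-point energy, while a hydrogen moves in this step.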